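The ring of atoms in which the bonds change comes out of this reaction as drawn: `Br/[CH:8]=[CH:7]/[O:3][CH2:9][C:4]#[CH:6]>>Br[C@H:8]([CH:6]=[C:4]=[CH2:9])[CH:7]=[O:3]`.

As drawn, from left to right, this step is a propargyl Claisen-type [3,3]-sigmatropic rearrangement to an allene.

Which atoms make up that ring? There are six: O3, C7, C8, C6, C4 and C9.

What are the two molecules? On the left stands an open-chain ether: O3 links C7, a carbon of the bromoalkene, to C9, the methylene of a propargyl group. On the right stands an aldehyde with C7 as its carbonyl carbon, and C8 bears an allene made of C6, C4 and C9.

Which bonds are new and which are gone? C8-C6 forms and O3-C9 breaks. C7-O3 rises to a double bond, as does C9-C4, while C8-C7 drops to a single bond. The triple bond C4-C6 drops to a double bond.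

What sits at the reacting atoms? C8 carries the bromine, and on the right it is a stereocentre of drawn configuration. C6 is the terminal alkyne carbon, with one hydrogen. C9 is the methylene end of the allene.

Throughout this class one molecule becomes another; a reaction energy here is the product side's energy less the reactant side's, taken between the reactant and the product, each at its lowest located minimum; everything here is at B3LYP-D3(BJ)/def2-SVP in the gas phase, the geometries and harmonic frequencies too.

A correction of -0.7 kcal/mol leads from this step's reaction energy of -27.3 kcal/mol in electronic energy to -28.0 kcal/mol with zero-point energy.

The correction is a change in zero-point energy, the energy that every vibration keeps even at absolute zero: as many molecules leave as entered, and what changes is how stiff the vibrations are.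

Over all 14,077 computed steps in which one molecule becomes another, whatever their class, none larger than 26 non-hydrogen atoms, the corrections have their median at 0.0 kcal/mol; -0.9 kcal/mol to +1.8 kcal/mol holds four in five; for a step whose class is not counted, that gives: the electronic reaction energy as it stands, margin 1.8 kcal/mol.

Set apart as this class, 197 counted steps show a median correction of -0.9 kcal/mol, with -1.2 kcal/mol to -0.3 kcal/mol for four in five; this step lies inside that range.

For a further step of the class: take 0.9 kcal/mol off its electronic reaction energy to obtain the one with zero-point energy; margin 0.6 kcal/mol (how far that range reaches from its median); what the margin covers is the correction's spread, not the error of a reaction energy.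

Worked on this step, the rule by the count of molecules keeps -27.3 kcal/mol; computed: -28.0 kcal/mol; 0.7 kcal/mol apart, inside the count's margin of 1.8 kcal/mol.

With the class known, -27.3 kcal/mol less 0.9 kcal/mol comes to -28.2 kcal/mol, which leaves 0.2 kcal/mol to the computed -28.0 kcal/mol, inside the class's margin of 0.6 kcal/mol; of the two the class's rule lands nearer.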